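The question is where on the path of the reaction `CS(=O)(=O)[N:4]=[N+:6]=[N-:3].COCC[C:7]#[CH:9]>>COCC[c:7]1[n:4](S(C)(=O)=O)[n:6][n:3][cH:9]1` the transition state lies, how high the barrier stands and what reaction energy the step has.

At the reactant end there are two separate molecules, and no bond joins them. One of them, `CS(=O)(=O)[N:4]=[N+:6]=[N-:3]`, is an azide: a chain of three nitrogen atoms, N4, N6 and N3, with N4 bonded to the sulfur of a methylsulfonyl group. As drawn, N6 carries a formal positive charge and N3 a formal negative charge. The other, `COCC[C:7]#[CH:9]`, is an alkyne with the triple bond C7-C9. C9 is the terminal carbon and carries one hydrogen. C7 carries a chain of two methylene groups that ends in a methoxy group.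

The drawn product, `COCC[c:7]1[n:4](S(C)(=O)=O)[n:6][n:3][cH:9]1`, shows what has to change. Two bonds form: N4-C7 and N3-C9. The molecule `COCC[c:7]1[cH:9][n:3][n:6][n:4]1S(C)(=O)=O` holds a five-membered ring. Its members are N4, N6, N3, C9 and C7. N4 bears the methylsulfonyl group and C7 bears the chain, and the new bond N4-C7 makes these two atoms neighbours in the ring. C9 keeps its hydrogen and is bonded to N3. The bonds N6-N3 and C7-C9 stand inside the ring as well. As drawn, from left to right, this step is a 1,3-dipolar cycloaddition of an azide to an alkyne.

For the path, energies are given in electronic energy at B3LYP-D3(BJ)/def2-SVP in the gas phase and a barrier is counted from the complex of the two partners, unless something else is named. Throughout, the bond orders are of Wiberg's kind, in the IAO basis.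

Where does the transition state lie? The transition state is reached at 30% of the stretch of the path in which the bonds change. The atoms to look at there are N4 and C7, and N3 and C9. Once 30% of the stretch of the path in which the bonds change lies behind, the electronic energy at B3LYP-D3(BJ)/def2-SVP in the gas phase has come to 20.4 kcal/mol above the complex of the two partners; N4-C7 measures 2.25 Å (bond order 0.24), N3-C9 measures 2.10 Å (0.34).

How far along is that transition state? Early or late is judged here by the bond orders: on average the two forming bonds have come 22% of their way at the transition state (early under 40%, late over 60%), which makes it early; the place on the way, in per cent of the stretch, is a second measure.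

How high is the barrier? The calculation finds a barrier that comes to 20.4 kcal/mol in electronic energy above the complex of the two partners at B3LYP-D3(BJ)/def2-SVP in the gas phase. Beside it stands a barrier that comes to 24.3 kcal/mol in electronic energy above the complex of the two partners at ωB97M-V/def2-TZVP//B3LYP-D3(BJ)/def2-SVP in the gas phase. The path runs in one stage.

The atoms to look at next are again N4 and C7, and N3 and C9. Once 100% of the stretch of the path in which the bonds change lies behind, the electronic energy at B3LYP-D3(BJ)/def2-SVP in the gas phase has come to 46.8 kcal/mol below the complex of the two partners; N4-C7 measures 1.47 Å (bond order 1.13), N3-C9 measures 1.39 Å (1.28). At 100% of that stretch the path is not yet at its end: the energy there lies 13.0 kcal/mol above the minimum at the product end of the path. For the whole step, the calculation gives a reaction energy of -59.8 kcal/mol in electronic energy between the minima at the two ends of the path at B3LYP-D3(BJ)/def2-SVP in the gas phase.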